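A: Start from the drawings. The cyclopropyl member is `C1CC1[C@@H:7]([CH2:1][CH:4]=[CH2:3])[CH:2]=[CH2:9]` and the trifluoromethyl member is `FC(F)(F)[C@@H:7]([CH2:1][CH:4]=[CH2:3])[CH:2]=[CH2:9]`. The varied group sits directly on C7, a saturated carbon that also carries the methylene C1 and the vinyl carbon C2.

B: And C7 is a reacting atom?

A: Yes. C1-C7 breaks and C3-C9 forms. In the drawn products C7-C2 rises to a double bond, and the group ends up on that alkene; C1-C4 also rises to a double bond, while C2-C9 and C3-C4 drop to single bonds. For the cyclopropyl case the whole step is `C1CC1[C@@H:7]([CH2:1][CH:4]=[CH2:3])[CH:2]=[CH2:9]>>C1CC1/[CH:7]=[CH:2]\[CH2:9][CH2:3][CH:4]=[CH2:1]`. The reacting atoms form a ring of six atoms at the transition state, in the boat shape, for both members.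

B: What would one say from the structures alone?

A: The forecaster pictured C7 at the transition state as the end of an allyl-like fragment that would be somewhat short of electrons. It reasoned that the bent ring bonds of the cyclopropyl group could feed density into the p orbital developing there. The forecaster expected this to steady the transition state against a reactant in which C7 would have nothing to conjugate with. The trifluoromethyl group was thought to pull density away and to offer no donor orbital, so it should work slightly against the step. The forecaster therefore expected the cyclopropyl member to have the lower barrier, by a small gap.

B: Give me the convention, then the outcome.

A: For the energies, barriers are counted from the reactant at its lowest located minimum; unless something else is named they are given in electronic energy, in the gas phase, at ωB97M-V/def2-TZVP//B3LYP-D3(BJ)/def2-SVP. Which member: the blind forecast that the cyclopropyl member would have the lower barrier holds: the barrier in electronic energy above the reactant at its lowest located minimum at ωB97M-V/def2-TZVP//B3LYP-D3(BJ)/def2-SVP in the gas phase for the cyclopropyl member, 47.4 kcal/mol, is lower than that for the trifluoromethyl member, 48.5 kcal/mol.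

B: And the distance between them?

A: In the calculation, the barrier in electronic energy above the reactant at its lowest located minimum at ωB97M-V/def2-TZVP//B3LYP-D3(BJ)/def2-SVP in the gas phase of the cyclopropyl member lies 1.1 kcal/mol below that of the trifluoromethyl member. The blind forecast of 2.0 kcal/mol for the gap by which the cyclopropyl member would lie below the other, both barriers taken in electronic energy above the reactant at its lowest located minimum at ωB97M-V/def2-TZVP//B3LYP-D3(BJ)/def2-SVP in the gas phase, came out 0.9 kcal/mol too large, which counts as a hit.

B: Now the two transition states. The group is on C7. I ask about C1-C7 and its partner C3-C9.

A: A word on definitions: the charges are IAO charges and the bond orders are of Wiberg's kind, in the IAO basis, at B3LYP-D3(BJ)/def2-SVP. Bond by bond, at the transition state of the cyclopropyl member, C3-C9 is less advanced than C1-C7, and at the transition state of the trifluoromethyl member, C3-C9 is less advanced than C1-C7.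

B: Where along the path do they sit?

A: By the computed bond orders, the transition state is central in both members. Side by side, the two members are about the same in the share of its change in bond order that C3-C9 has made, the share of its change in bond order that C1-C7 has made, the charge on C1 and the charge on C9, all at the transition state.

B: Then what differs?

A: Look at the carbon that bears the group: the charge on C7 at the transition state of the cyclopropyl member, -0.11 e, is more positive than that at the transition state of the trifluoromethyl member, -0.20 e.

B: And at the other end, where the step finishes?

A: For the products, the reaction energy in electronic energy between the separate, relaxed molecules of the two sides at ωB97M-V/def2-TZVP//B3LYP-D3(BJ)/def2-SVP in the gas phase for the cyclopropyl member, -1.3 kcal/mol, is lower than that for the trifluoromethyl member, 2.6 kcal/mol.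

B: Does the geometry's own level tell of the barriers too?

A: There, the barrier in electronic energy above the reactant at its lowest located minimum at B3LYP-D3(BJ)/def2-SVP in the gas phase for the trifluoromethyl member, 40.2 kcal/mol, and that for the cyclopropyl member, 39.4 kcal/mol, are about the same.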